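What could the forecaster see, and what lay out of its sight? It had the drawn structures and the bonds that change, and it had no number of the calculation. Every claim about height or shape had to come from the drawing alone, so the drawing comes first: `O=[c:2]1[o:9][c:8](-c2ccc(OC(F)(F)F)o2)[n:7][s:6]1>>O=[C:2]=[O:9].FC(F)(F)Oc1ccc([C:8]#[N+:7][S-:6])o1`.

The step drawn here, read from left to right, is a loss of carbon dioxide from a 1,3,4-oxathiazol-2-one to a nitrile sulfide.

What does the drawing itself settle? The reactant holds a five-membered ring. C2, O9, C8, N7 and S6 make up that ring. C2 carries the exocyclic oxygen, and C8 carries a furan ring with a trifluoromethoxy group on it. C8-O9 breaks and S6-C2 breaks, so O9 leaves with C2 as carbon dioxide, while C8, N7 and S6 stay joined in the other product.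

The drawing says nothing about the height of the barrier, the stretch of each bond at the top or the position of the transition state on the path. The forecaster reasoned that the two ring bonds would break at once. It judged the barrier from the heating that it thought this ring would need. It thought the furan ring would stabilise the forming dipole somewhat. The distant trifluoromethoxy group was thought to matter hardly at all. The forecaster expected both ring bonds to stretch by a comparable amount at the transition state. It guessed a length for each of them. The forecaster concluded that both bonds would be part-way broken, so the transition state should sit centrally between reactant and products.

Each of these claims needs a number to test it, and the height comes first. A height means something only once its terms are fixed: the level is ωB97M-V/def2-TZVP//B3LYP-D3(BJ)/def2-SVP in the gas phase and the energies are given in electronic energy, unless something else is named; a barrier is counted from the reactant at its lowest located minimum. The calculation gives a 43.7 kcal/mol barrier in electronic energy above the reactant at its lowest located minimum at ωB97M-V/def2-TZVP//B3LYP-D3(BJ)/def2-SVP in the gas phase. The blind forecast of 32.0 kcal/mol for the barrier in electronic energy above the reactant at its lowest located minimum at ωB97M-V/def2-TZVP//B3LYP-D3(BJ)/def2-SVP in the gas phase lies 11.7 kcal/mol under the calculated value.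

What does the step cost from one end to the other? For the two sides the computed figure is a 22.2 kcal/mol reaction energy in electronic energy between the separate, relaxed molecules of the two sides at ωB97M-V/def2-TZVP//B3LYP-D3(BJ)/def2-SVP in the gas phase.

Next comes the geometry, one bond at a time. For the carbon-oxygen ring bond the optimised structures have C8-O9 measuring 1.37 Å at the reactant end of the path and C8-O9 measuring 2.03 Å at the transition state. The forecast of 1.95 Å for C8-O9 is 0.08 Å shorter than the calculated value and counts as a hit.

The carbon-sulfur ring bond needs the same check. Its path runs from S6-C2 measuring 1.79 Å at the reactant end of the path to S6-C2 measuring 2.20 Å at the transition state. The forecast of 2.35 Å for S6-C2 is 0.15 Å longer than the calculated value and counts as a hit.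

Lengths leave a question open, namely how the electrons are shared out at the top, and that needs charges and bond orders: the charges are IAO charges and the bond orders are of Wiberg's kind, in the IAO basis, at B3LYP-D3(BJ)/def2-SVP. Does charge move as the ring opens? Each atom has to be read against itself. At sulfur the computed values are a charge of 0.36 e on S6 at the reactant end of the path and a charge of 0.12 e on S6 at the transition state. The ring oxygen shows a charge of -0.30 e on O9 at the reactant end of the path and a charge of -0.43 e on O9 at the transition state. Its carbon partner has a charge of 0.37 e on C2 at the reactant end of the path and a charge of 0.51 e on C2 at the transition state. The aryl-bearing carbon has a charge of 0.30 e on C8 at the reactant end of the path and a charge of 0.27 e on C8 at the transition state.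

What remains of the bonds themselves? For the ring bonds that break, the optimised structure has C8-O9 with a bond order of 0.28 and S6-C2 with a bond order of 0.52. The account also needs C8-N7 with a bond order of 2.19 and C2-O9 with a bond order of 1.54.

Is this one event or a sequence of events? Along the path the bonds change in one stage. The calculation attaches to this motion a synchronicity of 0.81 at the transition state.

How far has each breaking bond come by the top? C8-O9 has made 73% of its change in bond order at the transition state, and S6-C2 has made 50% of its change in bond order. At the transition state, S6-C2 is less advanced than C8-O9. On average the two breaking bonds stand at 61% of their change in bond order at the transition state. The blind forecast that the transition state would be central does not hold: the transition state is late.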